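`N[CH:1]([C:6](=O)O)[C:9](N)=[C:4]=O`

A: The forecaster pictured a shift of the carboxyl carbon C6 from C1 to C4, with C9 lying between the two. It reasoned that the transition state would be a four-membered arrangement in which C6 bridges C1 and C4.

B: Let me read the structures for myself before we go on. The reactant is `N[CH:1]([C:6](=O)O)[C:9](N)=[C:4]=O`. C1 carries a hydrogen, an amino group and the carboxyl carbon C6, and it is bonded to C9. C9 bears another amino group and is doubly bonded to C4, which in turn is doubly bonded to an oxygen. The product is `N/[CH:1]=[C:9](/N)[C:4](=O)[C:6](=O)O`. There C6 sits on C4, C4 is a ketone carbon, and C1 and C9 share a double bond.

A: So the list of changes is short. C6-C1 breaks and C6-C4 forms. C4-C9 drops to a single bond, and C9-C1 rises to a double bond. At the transition state the reacting atoms C1, C9, C4 and C6 form a ring of four atoms.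

B: Which groups did the forecaster lean on for the barrier?

A: The forecaster thought that C4 would accept a new bond readily. It reasoned that the amino group on C9 should help the developing double bond between C1 and C9. It thought that the amino group on C1 would steady positive character at C1 as C6 loosens its hold there. The forecaster argued that a four-centre shift of such a carbon would demand much reorganisation of bonds, so it expected those helps to keep the barrier below that of an unassisted alkyl shift.

B: And where did it put the transition state?

A: The forecaster expected the product to be the more stable side. It reasoned that the breaking bond would therefore be stretched but not gone, while the forming bond would still be long. It guessed a central transition state.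

B: Then to the calculation. What does the geometry show?

A: For the two bonds to the migrating carbon the calculation gives C6-C1 at 2.08 Å and C6-C4 at 2.08 Å at the transition state.

B: And the bond orders?

A: A word on terms: by bond order is meant the Wiberg bond order in the IAO basis, by charge the IAO charge, at B3LYP-D3(BJ)/def2-SVP on the data set's geometries. The calculation gives a C6-C1 bond order of 0.37 at the transition state and a C6-C4 bond order of 0.32. On how far each has come: C6-C1 has made 60% of its change in bond order, and C6-C4 has made 35% of its change in bond order. The two forming and breaking bonds have made 48% of their change in bond order on average.

B: What of the other two bonds in the ring?

A: For those the calculation gives a C4-C9 bond order of 1.45 and a C9-C1 bond order of 1.08. The charges show C6 with a charge of 0.35 e, C4 with a charge of 0.32 e and C1 with a charge of 0.05 e.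

B: How high is the saddle point?

A: For the energies, what follows is electronic energy at B3LYP-D3/TZVP in the gas phase wherever nothing else is named, with each barrier counted from the reactant as the data set optimised it on its own. Bond orders and charges are ours, at B3LYP-D3(BJ)/def2-SVP on the geometries of the RGD1 data set; the energies are that set's own, at B3LYP-D3/TZVP; the set assigned the saddle point to this reaction with a trained classifier, and it reports no path followed from it at a DFT level. The data set lists this step in the opposite direction: the side told here as the reactant is the one that it lists as the product, and the barrier told here is counted from the data set's own energies of the saddle point and of that side. The calculation gives a barrier of 41.3 kcal/mol in electronic energy at B3LYP-D3/TZVP in the gas phase (above the reactant as the data set optimised it on its own). For the step as a whole it gives a reaction energy in electronic energy at B3LYP-D3/TZVP in the gas phase (between the molecules of the two sides, each as the data set optimised it on its own) that comes to -19.0 kcal/mol. The way back has a 60.2 kcal/mol reverse barrier in electronic energy at B3LYP-D3/TZVP in the gas phase (above the product as the data set optimised it on its own).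

B: Now the verdicts, item by item. The barrier?

A: On the barrier: the blind forecast of 37.0 kcal/mol for the barrier in electronic energy at B3LYP-D3/TZVP in the gas phase (above the reactant as the data set optimised it on its own) lies 4.3 kcal/mol under the calculated value.

B: The position?

A: On the position of the saddle point: the blind forecast that the transition state would be central holds: the saddle point is central.

B: And the two lengths?

A: On the breaking bond: the blind forecast of 1.95 Å for C6-C1 at the transition state is 0.13 Å shorter than the calculated value and counts as a hit. On the forming bond: the forecast of 2.15 Å for C6-C4 is 0.07 Å longer than the calculated value and counts as a hit.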